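A forecaster working from the drawing alone had the structures, the bonds that change, the level and the medium, and no number of the calculation. A drawing holds no barrier and no length at a transition state. The step as drawn is `C/[N:9]=[CH:2]/[O:3][C:5](=O)c1ccccc1Cl>>C[N:9]([CH:2]=[O:3])[C:5](=O)c1ccccc1Cl`. As drawn, from left to right, this step is a Mumm rearrangement.

The drawing itself fixes a good deal. In the reactant, C2 bears one hydrogen and is joined to N9 by a double bond and to O3 by a single bond. N9 carries a methyl group. O3 links C2 to C5, the carbonyl carbon, and C5 carries a benzene ring with a chlorine on the ring carbon next to the point of attachment. In the product, N9 is bonded to the methyl group, to C2 and to C5, while C2 and O3 form a formyl group. N9-C5 forms and O3-C5 breaks. Along the way, C2-O3 rises to a double bond and C2-N9 drops to a single bond.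

The forecaster pictured a cyclic transition state with C5 partly bonded to N9 and O3 at once. It reasoned that the lone pair on N9 would act as the nucleophile. The forecaster argued that so tight a cycle would force the angle at C5 and keep both partial bonds from ideal alignment. It concluded that this cost would govern the barrier despite a favourable reaction energy. N9 should already lie close to C5 in the reactant because the short chain through C2 would hold the two atoms near each other. The forecaster assumed a clearly stretched O3-C5 and an N9-C5 short enough to count as a partial bond. It concluded that both partial bonds would be of comparable extent in so tight a shift, so the transition state should be central.

Energy is the first question for the calculation. What follows is electronic energy at ωB97M-V/def2-TZVP on geometries from B3LYP-D3(BJ)/def2-SVP in the gas phase wherever nothing else is named, with each barrier counted from the minimum at the reactant end of the path. The saddle point between reactant and product carries a single imaginary frequency of 370i cm-1. The calculation gives a barrier in electronic energy above the minimum at the reactant end of the path at ωB97M-V/def2-TZVP//B3LYP-D3(BJ)/def2-SVP in the gas phase that comes to 20.4 kcal/mol. The blind forecast of 28.0 kcal/mol for the barrier in electronic energy above the minimum at the reactant end of the path at ωB97M-V/def2-TZVP//B3LYP-D3(BJ)/def2-SVP in the gas phase lies 7.6 kcal/mol over the calculated value. The step as a whole carries a -18.7 kcal/mol reaction energy in electronic energy between the minima at the two ends of the path at ωB97M-V/def2-TZVP//B3LYP-D3(BJ)/def2-SVP in the gas phase.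

Geometry comes next, beginning with the bond that breaks. The reactant minimum has O3-C5 at 1.40 Å at the reactant end of the path. The optimised saddle point has O3-C5 at 1.80 Å at the transition state. The forecast of 1.80 Å for O3-C5 is exactly the calculated value and counts as a hit. For the bond that forms, the same structure has N9-C5 at 1.92 Å. The forecast of 1.95 Å for N9-C5 is 0.03 Å longer than the calculated value and counts as a hit. The path then brings N9-C5 at 1.41 Å at the product end of the path.

Lengths alone leave open how far each bond has changed, and a second measure is needed. Bond orders are Wiberg bond orders in the IAO basis and charges are IAO charges, at B3LYP-D3(BJ)/def2-SVP. The oxygen that C5 leaves starts as O3 with a charge of -0.33 e at the reactant end of the path and appears as O3 with a charge of -0.44 e at the transition state. The two bonds at C5 show a bond order of 0.41 for N9-C5 and a bond order of 0.46 for O3-C5. Around C2 the picture is a bond order of 1.32 for C2-O3 and a bond order of 1.61 for C2-N9. The motion across the saddle point involves both bonds at C5: of the stretching of the two forming and breaking bonds in the imaginary mode, N9-C5 makes up 41%, and of the stretching of the two forming and breaking bonds in the imaginary mode, O3-C5 makes up 59%. Measured against the two ends of the path, N9-C5 stands at 37% of its change in bond order at the transition state, and O3-C5 stands at 52% of its change in bond order. On average the two forming and breaking bonds stand at 44% of their change in bond order. The blind forecast that the transition state would be central holds: the transition state is central.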